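`CCC[n:8]1[n:6][n:5][c:2](C)[n:1]1`

A propyl group stands on N8 and a methyl group on C2 of the ring in `CCC[n:8]1[n:6][n:5][c:2](C)[n:1]1`; the remaining ring atoms N6, N5 and N1 carry no substituent. The reaction as drawn is `CCC[n:8]1[n:6][n:5][c:2](C)[n:1]1>>CCC[N-:8][N+:1]#[C:2]C.[N:6]#[N:5]`. As drawn, from left to right, this step is a loss of dinitrogen from a 2,5-disubstituted tetrazole to a nitrile imine.

The reactant is a neutral five-membered ring of four nitrogen atoms and a single carbon atom. Going round it from the atom that bears the propyl group, the sequence is N8, N6, N5, C2, N1, and back to N8. The two substituted ring atoms, N8 and C2, are separated by N1 on one side and by the pair N6 and N5 on the other. The methylene end of the propyl group is the atom attached to N8. C2 is the sole carbon in the ring, and the methyl group is its one substituent. All five ring atoms are reacting atoms, and each substituent stays on the atom that carries it in the reactant. Two ring bonds break: C2-N5 breaks on one side of the pair N6 and N5, and N8-N6 breaks on the other. The pair leaves the ring as `[N:6]#[N:5]`, in which N6-N5 rises to a triple bond. What remains is the open chain `C[C:2]#[N+:1][N-:8]CCC`: C2-N1 rises to a triple bond, N1 bears a formal positive charge, and N8, still attached to N1 and to the propyl group, bears a formal negative charge.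

Counted from the minimum at the reactant end of the path: electronic energies, gas phase, geometries from B3LYP-D3(BJ)/def2-SVP throughout. This step's barrier reads 50.8 kcal/mol at M06-2X/def2-TZVP and 51.8 kcal/mol at ωB97M-V/def2-TZVP, a move by +1.0 kcal/mol. Of its class 55 steps are computed alike: for them that move has a median of +1.3 kcal/mol, and eight of ten lie between +1.0 kcal/mol and +1.5 kcal/mol: this step lies at the lower edge of that span. A next step of this class computed alike: its barrier at M06-2X/def2-TZVP plus the class's median, give or take 0.3 kcal/mol, is what to expect at ωB97M-V/def2-TZVP: it held in eight of ten or more of these steps. For this step the sum is 52.1 kcal/mol and the barrier at ωB97M-V/def2-TZVP 51.8 kcal/mol: 0.3 kcal/mol apart, within the allowance; with nothing added the two barriers lie 1.0 kcal/mol apart; this step is one of the 55 steps counted.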